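`CC(=O)[N:5]=[S@@:3](c1c(F)c(F)c(F)c(F)c1F)[CH2:1][C:8](C)=[CH2:6]`

Let us look at what sits around the sulfur before anything moves. S3 carries three groups: a pentafluorophenyl ring, the nitrogen N5 with its acetyl group, and the methylene carbon C1. C1 is bonded to C8, which bears a methyl group and a double bond to the terminal methylene carbon C6. Written out, the step is `CC(=O)[N:5]=[S@@:3](c1c(F)c(F)c(F)c(F)c1F)[CH2:1][C:8](C)=[CH2:6]>>CC(=O)[N:5]([CH2:6][C:8](C)=[CH2:1])[S:3]c1c(F)c(F)c(F)c(F)c1F`.

As drawn, from left to right, this step is a [2,3] rearrangement of an allyl sulfilimine to an N-allyl sulfenamide.

We read the two sides against each other. On the right, N5 holds the acetyl group, S3 and C6, and S3 keeps the ring. So C6-N5 forms and C1-S3 breaks in the same step. C6-C8 and S3-N5 each drop to a single bond, and C8-C1 rises to a double bond.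

How high is the saddle point between these two structures? And how far does that number differ from one level to another? We have one set of geometries to work with: the saddle point and the minima on both sides come from an optimisation at B3LYP-D3(BJ)/def2-SVP in gas phase, and every other level is a single point on those geometries. Unless something else is named, an energy here is an electronic energy at B3LYP-D3(BJ)/def2-SVP in the gas phase and a barrier is counted from the reactant at its lowest located minimum.

Ahead of the barriers themselves, we ask what each change of level does. We take the other levels one functional at a time, one basis set after another. In electronic energy in the gas phase, the change from B3LYP-D3(BJ)/def2-SVP to B3LYP/6-31G(d)//B3LYP-D3(BJ)/def2-SVP raises the barrier, counted from the reactant at its lowest located minimum, by 2.1 kcal/mol. The next level keeps that functional and has another basis set. In electronic energy in the gas phase, the change from B3LYP-D3(BJ)/def2-SVP to B3LYP/def2-SVP//B3LYP-D3(BJ)/def2-SVP raises the barrier, counted from the reactant at its lowest located minimum, by 1.2 kcal/mol. Now a second functional enters, in two basis sets. In electronic energy in the gas phase, the change from B3LYP-D3(BJ)/def2-SVP to M06-2X/6-311+G(d,p)//B3LYP-D3(BJ)/def2-SVP raises the barrier, counted from the reactant at its lowest located minimum, by 6.4 kcal/mol. The last of the four comes next on the board. In electronic energy in the gas phase, the change from B3LYP-D3(BJ)/def2-SVP to M06-2X/def2-TZVP//B3LYP-D3(BJ)/def2-SVP raises the barrier, counted from the reactant at its lowest located minimum, by 8.9 kcal/mol.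

With the shifts written up, we turn to the barriers themselves. With the saddle point and the minima on both sides kept as optimised at B3LYP-D3(BJ)/def2-SVP, the barrier in electronic energy above the reactant at its lowest located minimum in the gas phase comes to 12.2 kcal/mol at B3LYP-D3(BJ)/def2-SVP, 14.3 kcal/mol at B3LYP/6-31G(d), 13.4 kcal/mol at B3LYP/def2-SVP, 18.6 kcal/mol at M06-2X/6-311+G(d,p) and 21.1 kcal/mol at M06-2X/def2-TZVP.

One question stays open on the board: where does the product lie relative to the reactant at each level? The geometry's own level comes with a -36.3 kcal/mol reaction energy in electronic energy between the reactant and the product, each at its lowest located minimum at B3LYP-D3(BJ)/def2-SVP in the gas phase. The next line on the board carries a -30.5 kcal/mol reaction energy in electronic energy between the reactant and the product, each at its lowest located minimum at B3LYP/6-31G(d)//B3LYP-D3(BJ)/def2-SVP in the gas phase. Under it we write a -33.4 kcal/mol reaction energy in electronic energy between the reactant and the product, each at its lowest located minimum at B3LYP/def2-SVP//B3LYP-D3(BJ)/def2-SVP in the gas phase. The second functional opens with a -34.8 kcal/mol reaction energy in electronic energy between the reactant and the product, each at its lowest located minimum at M06-2X/6-311+G(d,p)//B3LYP-D3(BJ)/def2-SVP in the gas phase. The board closes with a -29.7 kcal/mol reaction energy in electronic energy between the reactant and the product, each at its lowest located minimum at M06-2X/def2-TZVP//B3LYP-D3(BJ)/def2-SVP in the gas phase.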